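How high is the barrier for this step? Turn first to the drawing: `[Pd+:2](<-[OH:6][B-:1]([c:4]1sccc1)(O)[OH:5])([c:7]1c([NH:8]c2cc(ccc2)NC(c2cc(ccc2)C#N)=O)cc2C(NC(c2c1)=O)=O)<-[P:3](C(C)C)(C(C)C)C(C)C>>[Pd:2]([c:4]1cccs1)([c:7]1c([NH:8]c2cc(NC(c3cc(ccc3)C#N)=O)ccc2)cc2c(C(NC2=O)=O)c1)(<-[P:3](C(C)C)(C(C)C)C(C)C)<-[OH:6][B:1](O)[OH:5]`. What happens here is the transmetalation of an aryl boronate to palladium. Palladium Pd2 carries the ring carbon C7, the phosphorus P3 and the oxygen O6, and through O6 it is tied to the boron B1, which also holds the thienyl carbon C4, the hydroxyl O5 and one unlabelled hydroxyl. P3 belongs to triisopropylphosphine. The drawing leaves it out, but C4 bridges B1 and Pd2 from the start. Beside C7 on its ring stands a nitrogen carrying H8, the link to a benzene ring with an amide arm ending in a cyanophenyl group, and the ring of C7 is fused to an imide ring. Pd2-C4 forms and C4-B1 breaks. Both energies and geometries were obtained with OrbMol v2, a neural network potential.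

A forecaster looked only at the drawing and saw a cationic palladium whose square plane was almost set, with C7 opposite O6 and P3 opposite the incoming C4. The forecaster reasoned that the tether through O6 held the thienyl group near, that its ipso carbon was probably engaged through its pi face, and that no ligand had to leave. The electron-rich thienyl group and the tetracoordinate boron both pointed to a modest barrier, while the entry of C4 opposite the strongly donating phosphine and the strained ring of Pd2, O6, B1 and C4 pushed it up. At the saddle point the forecaster pictured the C4-B1 bond partly stretched and the bond from palladium to C4 already shortened, yet still longer than in the product. For the end, the forecaster reasoned that a true palladium-carbon bond would form, that the cation and borate pair would collapse into a neutral palladium centre holding neutral boric acid weakly through O6, and that boron would become planar and regain oxygen pi donation. That charge neutralisation looked strongly favourable in the gas phase, though O6 as a weak donor opposite C7 gave back part of the gain.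

Numbers mean gas-phase electronic energy, measured from the first minimum. The computation shows a barrier of 10.0 kcal/mol. The barrier is that of one initial conformer. On the barrier the forecaster gave 9.0 kcal/mol, which is 1.0 kcal/mol too low. The second minimum sits 5.2 kcal/mol below the first. The profile also holds 15.2 kcal/mol for the reverse step. On the end minus the start the forecaster gave -18.0 kcal/mol, which is 12.8 kcal/mol too low. The potential was built to copy ωB97M-V with def2-TZVPD. Around Pd2, C4 faces P3 and O6 faces C7 at the transition state. Pd2-C4 is 2.32 Å at the start, 2.10 Å at the saddle point and 2.05 Å at the end. The guess of 2.22 Å for the forming bond at the transition state came out 0.12 Å too long. C4-B1 passes from 1.65 Å at the start to 2.05 Å in the transition state. On the breaking bond at the saddle point the forecaster offered 1.85 Å, which is 0.20 Å too short. At the start the angle Pd2-C4-B1 is 83°, at the saddle point 78°. At the start Pd2-O6 is 2.15 Å, at the saddle point 2.19 Å. At the transition state Pd2-P3 reads 2.36 Å; it is 2.30 Å at the start and 2.42 Å at the end. The angle C7-Pd2-O6 moves from 163° at the start to 163° in the transition structure and to 172° at the end. At the start the total of the angles between the oxygens at B1 is 331°, at the saddle point 346°, at the end 360°. H8···O5 stands at 2.3 Å in the transition structure, against 2.2 Å at the start and 5.1 Å at the end. No further arrangement of the groups round palladium was computed.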